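`C[C@@H:6]1[C:9](=[O:3])[CH2:4][CH:8]=[C:1]1c1cccc(C(F)(F)F)c1`

A: The five-membered ring has C9 as its carbonyl carbon with O3 on it, a methyl group on the neighbouring C6, a phenyl ring bearing a trifluoromethyl group on C1, and a methylene group, C4, on the other side of C9. C8 carries one hydrogen and shares the ring double bond with C1. The step as drawn is `C[C@@H:6]1[C:9](=[O:3])[CH2:4][CH:8]=[C:1]1c1cccc(C(F)(F)F)c1>>C/[CH:6]=[C:1](\c1cccc(C(F)(F)F)c1)[CH:8]=[CH2:4].[C-:9]#[O+:3]`.

B: Which bonds does that drawing change?

A: C6-C9 and C4-C9 break, so C9 leaves the ring with O3 attached. C6-C1 rises to a double bond, C8-C4 rises to a double bond, C9-O3 rises to a triple bond, and C1-C8 drops to a single bond. Neither the methyl group nor the trifluoromethyl group carries a bond that changes. The step drawn here, read from left to right, is a cheletropic loss of carbon monoxide from a cyclic ketone to a diene.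

B: Two bonds to C9 have to go. How high is the barrier for that, what does the whole step cost, and how far do those numbers differ from level to level? Where was the geometry found?

A: The saddle point and the minima on both sides were optimised at B3LYP-D3(BJ)/def2-SVP, and every other level named below is a single point on those geometries. The level is B3LYP-D3(BJ)/def2-SVP in the gas phase and the energies are given in electronic energy, unless something else is named; a barrier is counted from the reactant at its lowest located minimum.

B: Start from the geometry's own level. What is the height of the saddle point?

A: The calculation has a barrier in electronic energy above the reactant at its lowest located minimum at B3LYP-D3(BJ)/def2-SVP in the gas phase that comes to 53.5 kcal/mol. Beside it stands a 30.3 kcal/mol reaction energy in electronic energy between the separate, relaxed molecules of the two sides at B3LYP-D3(BJ)/def2-SVP in the gas phase.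

B: Now keep the geometries and change the basis set. What comes out at B3LYP-D3(BJ)/6-31G(d)?

A: That single point yields a barrier in electronic energy above the reactant at its lowest located minimum at B3LYP-D3(BJ)/6-31G(d)//B3LYP-D3(BJ)/def2-SVP in the gas phase that comes to 51.6 kcal/mol. For the two sides of the step it yields a 30.0 kcal/mol reaction energy in electronic energy between the separate, relaxed molecules of the two sides at B3LYP-D3(BJ)/6-31G(d)//B3LYP-D3(BJ)/def2-SVP in the gas phase. Set against B3LYP-D3(BJ)/def2-SVP, B3LYP-D3(BJ)/6-31G(d)//B3LYP-D3(BJ)/def2-SVP lowers the barrier, counted from the reactant at its lowest located minimum, by 1.9 kcal/mol, both in electronic energy in the gas phase.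

B: And the other basis set, at B3LYP-D3(BJ)/def2-TZVP?

A: Here the saddle point stands at a barrier in electronic energy above the reactant at its lowest located minimum at B3LYP-D3(BJ)/def2-TZVP//B3LYP-D3(BJ)/def2-SVP in the gas phase that comes to 49.6 kcal/mol. The two sides of the step are separated by a 23.4 kcal/mol reaction energy in electronic energy between the separate, relaxed molecules of the two sides at B3LYP-D3(BJ)/def2-TZVP//B3LYP-D3(BJ)/def2-SVP in the gas phase. Set against B3LYP-D3(BJ)/def2-SVP, B3LYP-D3(BJ)/def2-TZVP//B3LYP-D3(BJ)/def2-SVP lowers the barrier, counted from the reactant at its lowest located minimum, by 3.9 kcal/mol, both in electronic energy in the gas phase.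

B: Hold that basis set and change the functional. What does M06-2X/def2-TZVP give for the same saddle point?

A: This single point comes out with a barrier in electronic energy above the reactant at its lowest located minimum at M06-2X/def2-TZVP//B3LYP-D3(BJ)/def2-SVP in the gas phase that comes to 53.4 kcal/mol. The two sides of the step then show a 23.9 kcal/mol reaction energy in electronic energy between the separate, relaxed molecules of the two sides at M06-2X/def2-TZVP//B3LYP-D3(BJ)/def2-SVP in the gas phase. Set against B3LYP-D3(BJ)/def2-SVP, M06-2X/def2-TZVP//B3LYP-D3(BJ)/def2-SVP moves the barrier, counted from the reactant at its lowest located minimum, by 0.1 kcal/mol, which counts as about the same, both in electronic energy in the gas phase.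

B: One more functional on that basis set. What barrier and what reaction energy belong to PBE0-D3(BJ)/def2-TZVP?

A: The saddle point there has a barrier in electronic energy above the reactant at its lowest located minimum at PBE0-D3(BJ)/def2-TZVP//B3LYP-D3(BJ)/def2-SVP in the gas phase that comes to 56.5 kcal/mol. For the separated products the calculation reports a 34.6 kcal/mol reaction energy in electronic energy between the separate, relaxed molecules of the two sides at PBE0-D3(BJ)/def2-TZVP//B3LYP-D3(BJ)/def2-SVP in the gas phase. Set against B3LYP-D3(BJ)/def2-SVP, PBE0-D3(BJ)/def2-TZVP//B3LYP-D3(BJ)/def2-SVP raises the barrier, counted from the reactant at its lowest located minimum, by 3.0 kcal/mol, both in electronic energy in the gas phase.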